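As drawn, the dipole `C[N-:3][N+:4]#[C:5]c1ccc([N+](=O)[O-])cc1` carries a methyl group on the anionic nitrogen N3 and a phenyl ring with a nitro group at its far end on the carbon C5, with the cationic N4 between the two. Its partner `[CH:9]#[CH:2]` has nothing but hydrogen on C9 and C2. In the step C5-C9 forms and N3-C2 forms, so a five-membered ring closes, and the result is `Cn1ccc(-c2ccc([N+](=O)[O-])cc2)n1`.

From these structures alone, the forecaster reasoned that the nitro-bearing ring would pull electron density out of the dipole and so help the alkyne to donate into it. It thought that conjugation with the same ring would also stabilise the dipole and blunt its reactivity. The methyl group was expected to matter hardly at all. The forecaster judged the dipole to be a reactive one and the alkyne a small partner, so the climb should not be demanding. For the reaction energy the forecaster argued that two pi bonds would be traded for two sigma bonds, that a charge-separated species would be consumed, and that the ring formed would be an especially stable one.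

A convention comes before any energy: the level is ωB97M-V/def2-TZVP//B3LYP-D3(BJ)/def2-SVP in the gas phase and the energies are given in electronic energy, unless something else is named; a barrier is counted from the separated molecules. For the saddle point the calculation finds a barrier of 5.8 kcal/mol in electronic energy above the separated molecules at ωB97M-V/def2-TZVP//B3LYP-D3(BJ)/def2-SVP in the gas phase. On that quantity, the blind forecast of 11.0 kcal/mol for the barrier in electronic energy above the separated molecules at ωB97M-V/def2-TZVP//B3LYP-D3(BJ)/def2-SVP in the gas phase lies 5.2 kcal/mol over the calculated value. The two sides of the step are separated by a reaction energy in electronic energy between the separate, relaxed molecules of the two sides at ωB97M-V/def2-TZVP//B3LYP-D3(BJ)/def2-SVP in the gas phase that comes to -119.2 kcal/mol. The blind forecast of -78.0 kcal/mol for the reaction energy in electronic energy between the separate, relaxed molecules of the two sides at ωB97M-V/def2-TZVP//B3LYP-D3(BJ)/def2-SVP in the gas phase lies 41.2 kcal/mol over the calculated value.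

The same saddle point can also be referred to the complex that the two molecules form on approach, which leads to a barrier of 10.8 kcal/mol in electronic energy above the complex of the two partners at ωB97M-V/def2-TZVP//B3LYP-D3(BJ)/def2-SVP in the gas phase.

There remains the level of theory, with the geometries kept fixed: the barrier in electronic energy above the separated molecules in the gas phase, always with the saddle point and the minima on both sides as optimised at B3LYP-D3(BJ)/def2-SVP, comes to 3.6 kcal/mol at B3LYP-D3(BJ)/def2-SVP, 7.4 kcal/mol at B3LYP/6-31G(d), 4.7 kcal/mol at PBE0-D3(BJ)/def2-TZVP and 5.8 kcal/mol at ωB97M-V/def2-TZVP. Against the level of the geometry itself, in electronic energy in the gas phase, the change from B3LYP-D3(BJ)/def2-SVP to B3LYP/6-31G(d)//B3LYP-D3(BJ)/def2-SVP raises the barrier, counted from the separated molecules, by 3.8 kcal/mol. For the other hybrid functional, in electronic energy in the gas phase, the change from B3LYP-D3(BJ)/def2-SVP to PBE0-D3(BJ)/def2-TZVP//B3LYP-D3(BJ)/def2-SVP raises the barrier, counted from the separated molecules, by 1.1 kcal/mol.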